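`CC(C)O[C@@H:7]1[C:6](C)=[CH:9][S:4]1>>CC(C)O/[CH:7]=[C:6](\C)[CH:9]=[S:4]`

`CC(C)[C@@H:7]1[C:6](C)=[CH:9][S:4]1>>CC(C)/[CH:7]=[C:6](\C)[CH:9]=[S:4]`

As drawn, from left to right, either reaction is a four-electron ring opening of a 2H-thiete.

The single change between the two structures is the group on C7: the isopropoxy member has an isopropoxy group there, bonded through its oxygen, and the isopropyl member has an isopropyl group, bonded through carbon. Each starting material is a four-membered ring of three carbons and one sulfur, with one double bond in the ring. Around that ring, S4 is bonded to C7 and C9, and C6, which carries a methyl group, is double-bonded to C9. In both reactions the S4-C7 bond breaks and the ring opens. S4-C9 rises to a double bond, C6-C7 rises to a double bond, and C9-C6 drops to a single bond. The changed group sits directly on C7, an atom of the breaking bond. Each product is an open-chain thioaldehyde: C7 keeps its group and its hydrogen, and the chain ends at C9 and S4.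

The numbers compared are electronic energies in the gas phase; the zero of both barriers is the reactant at its lowest located minimum; the energies at both levels rest on the geometries optimised at B3LYP-D3(BJ)/def2-SVP; a gap is called only where it is larger than 1.0 kcal/mol.

The isopropoxy member comes to a barrier of 8.8 kcal/mol at B3LYP-D3(BJ)/def2-SVP, the isopropyl member to one of 23.4 kcal/mol; the gap is 14.6 kcal/mol, and the lower barrier is the isopropoxy member's.

At B3LYP-D3(BJ)/def2-TZVP the barrier is 9.1 kcal/mol for the isopropoxy member and 22.9 kcal/mol for the isopropyl member: the isopropoxy member has the lower barrier, by 13.8 kcal/mol.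

Between B3LYP-D3(BJ)/def2-SVP and B3LYP-D3(BJ)/def2-TZVP the two barriers move by +0.3 kcal/mol (the isopropoxy member) and -0.5 kcal/mol (the isopropyl member); with its sign, as the isopropyl member's barrier less the isopropoxy member's, the gap reads +14.6 kcal/mol and then +13.8 kcal/mol: a move of 0.8 kcal/mol.

For the 54 pairs counted in this class, which 45 reactions make up, a gap moves by 0.3 kcal/mol in the median where a barrier moves by 0.3 kcal/mol (sizes alone), and by 0.6 kcal/mol or less in eight pairs of ten; 37 of the pairs have a gap that is called at B3LYP-D3(BJ)/def2-SVP: at B3LYP-D3(BJ)/def2-TZVP the order is kept in 34 of these, turned round in none and too close to call in 3; this pair is among those counted.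

Where a further pair of the class comes in, the gap at B3LYP-D3(BJ)/def2-TZVP is usually found within 0.6 kcal/mol of the gap at B3LYP-D3(BJ)/def2-SVP; a single barrier moves no further here than a gap: 0.3 kcal/mol in the median against 0.3 kcal/mol; these numbers are on the change of level alone, not on how true either level is.

This pair's own move of the gap, 0.8 kcal/mol, lies beyond the 0.6 kcal/mol that covers eight cases of ten; the isopropoxy member has the lower barrier at B3LYP-D3(BJ)/def2-SVP and at B3LYP-D3(BJ)/def2-TZVP alike: the order holds.

How often such an estimate holds was counted on some computed cases of the class; for further cases it may hold less often.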